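`CC(=O)[N:7]=[C:5]=O.[H]/N=[CH:1]\N`

The bonds to be made and broken lie among C1, H1, C5 and N7 in this reaction: `CC(=O)[N:7]=[C:5]=O.[H]/N=[CH:1]\N>>[H]/N=[C:1](\N)[C:5](=O)[NH:7]C(C)=O`. Sorted by what happens to the bonds, this step stands with steps that start from two molecules, from a public data set, recomputed at one level, in which likewise a carbon-carbon bond forms, a hydrogen-nitrogen bond forms, a carbon-hydrogen bond breaks and a carbon-nitrogen double bond becomes a single bond. Membership goes by the changing bonds and by which of them share an atom, not by what else the molecules bear; the largest member has 10 non-hydrogen atoms.

One molecule is acetyl isocyanate. Its N7 carries the acetyl group on one side and is double-bonded to C5 on the other, and C5 is double-bonded to an oxygen atom as well, so C5 has two double bonds and bears no hydrogen. The other molecule is formamidine. Its C1 carries three groups: the hydrogen H1, an amino group, and an imine nitrogen that has one hydrogen of its own. Two bonds form: C5-C1 joins the two molecules through their carbons, and N7-H1 gives the isocyanate nitrogen a hydrogen. One bond breaks: C1-H1 is lost. N7-C5 drops to a single bond. At the saddle point the reacting atoms C1, C5, N7 and H1 form a ring of four atoms. The product is new at three atoms: C1 bears C5 where it bore H1, C5 is a carbonyl carbon with single bonds to C1 and N7, and N7 bears the former H1 as well as C5 and the acetyl carbon.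

The two barriers are taken from the separated molecules; one level serves throughout, B3LYP-D3(BJ)/def2-SVP, for geometries and harmonic frequencies too; free energies are for ideal gases at 1 atm each, 298.15 K; in this class two molecules meet at the saddle point. From electronic to Gibbs free energy a barrier adds three changes: zero-point energy, thermal enthalpy, and entropy times minus the temperature. This step's barrier goes from 64.7 kcal/mol in electronic energy to 73.7 kcal/mol in free energy: by +9.0 kcal/mol. +12.0 kcal/mol is the entropy term by itself: where two molecules moved and turned freely, one unit does so at the saddle point, and the rest has become vibration. +9.0 kcal/mol is the median correction over 75 of the class's steps, and +7.4 kcal/mol to +11.2 kcal/mol holds four in five of them; the step told here lies inside that range. An estimate for a further step of the class: its electronic barrier and 9.0 kcal/mol on top, give or take 2.2 kcal/mol; at least four counted steps in five bear that out. Checked on this step itself: 73.7 kcal/mol from the rule, 73.7 kcal/mol from the calculation, a distance of 0.0 kcal/mol, inside the margin.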